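Start with the partner that stays the same in all seven members, `CC(=O)/[CH:1]=[N+:2](/C)[O-:5]`. C1 carries a hydrogen and an acetyl group, N2 carries a methyl group and the positive formal charge, and O5, bonded to N2, carries the negative formal charge. The other partner is built on a triple bond between two carbons, here `CCC[C:4]#[C:9]C`. C9, one of these two carbons, bears a methyl group in every member. C4, the second of them, bears the group that varies, here propyl. The varied group sits directly on a reacting atom, the carbon that takes up O5.

What do all seven do with these atoms? The propyl member draws it: `CC(=O)/[CH:1]=[N+:2](/C)[O-:5].CCC[C:4]#[C:9]C>>CCC[C:4]1=[C:9](C)[C@H:1](C(C)=O)[N:2](C)[O:5]1`. C1-C9 forms. O5-C4 forms. With these two new bonds, the atoms C1, N2, O5, C4 and C9 close a ring of five atoms. C1-N2 drops to a single bond. C9-C4, a triple bond in the partner, stands as the double bond of the new ring. The acetyl group stays on C1 and the methyl group stays on C9.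

How do the seven groups on C4 divide, as drawn? Four reach C4 through a methylene carbon: propyl, (methoxycarbonyl)methyl, acetoxymethyl and cyanomethyl. Past that methylene, propyl continues as a plain carbon chain, (methoxycarbonyl)methyl has an ester carbonyl carbon, acetoxymethyl has an ester oxygen, and cyanomethyl has the cyano carbon. Three reach C4 through a ring atom: 1,3-dioxolan-2-yl, 2-pyridyl and 3-furyl. In 1,3-dioxolan-2-yl that atom is a saturated carbon with two ring oxygens bonded to it, as in `CC#CC1OCCO1`. In 2-pyridyl it is a ring carbon bonded to the ring nitrogen, as in `CC#Cc1ccccn1`. In 3-furyl a ring carbon stands between it and the ring oxygen, as in `CC#Cc1ccoc1`. Two things stay open: how high the barrier stands for each group, and which other quantity changes with it from member to member.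

How high is the climb, then? Unless the sentence names something else, read every energy as electronic energy at ωB97M-V/def2-TZVP on geometries from B3LYP-D3(BJ)/def2-SVP in the gas phase and every barrier as measured from the complex of the two partners. For the pair that carry propyl and 1,3-dioxolan-2-yl on C4, the barrier in electronic energy above the complex of the two partners at ωB97M-V/def2-TZVP//B3LYP-D3(BJ)/def2-SVP in the gas phase for the propyl member, 19.3 kcal/mol, and that for the 1,3-dioxolan-2-yl member, 18.5 kcal/mol, are about the same. The two groups with an ester in them make the next pair in the calculation: the barrier in electronic energy above the complex of the two partners at ωB97M-V/def2-TZVP//B3LYP-D3(BJ)/def2-SVP in the gas phase for the (methoxycarbonyl)methyl member, 20.2 kcal/mol, and that for the acetoxymethyl member, 20.6 kcal/mol, are about the same. With the cyano group on the methylene and the 3-furyl ring on C4, the barrier in electronic energy above the complex of the two partners at ωB97M-V/def2-TZVP//B3LYP-D3(BJ)/def2-SVP in the gas phase for the cyanomethyl member, 20.6 kcal/mol, is higher than that for the 3-furyl member, 19.1 kcal/mol. The 2-pyridyl ring comes out with a barrier for the 2-pyridyl member of 21.2 kcal/mol in electronic energy above the complex of the two partners at ωB97M-V/def2-TZVP//B3LYP-D3(BJ)/def2-SVP in the gas phase. Over all seven groups the calculation spans a range of 2.7 kcal/mol between the lowest and the highest value of the barrier in electronic energy above the complex of the two partners at ωB97M-V/def2-TZVP//B3LYP-D3(BJ)/def2-SVP in the gas phase in the series.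

How far along is the ring closure at the saddle point, and are the two new bonds equally advanced there? Bond orders are Wiberg bond orders in the IAO basis, at B3LYP-D3(BJ)/def2-SVP. The transition state is early in all seven members. Across the seven, in rising order of the synchronicity at the transition state: the 2-pyridyl member, 0.85; the 3-furyl member, 0.95, and the acetoxymethyl member, 0.98, and the cyanomethyl member, 0.98, and the (methoxycarbonyl)methyl member, 0.99, and the 1,3-dioxolan-2-yl member, 0.99, and the propyl member, 0.99, about the same.

The members' own numbers fill this in. C1-C9 and O5-C4 are about equally far along at the transition state of the propyl member, and at the transition state of the 1,3-dioxolan-2-yl member, O5-C4 and C1-C9 are about equally far along. For the ring with its nitrogen next to the point of attachment, C1-C9 has covered 39% of the way to its product bond order at the transition state of the 2-pyridyl member, and O5-C4 has covered 29% of the way to its product bond order. For the ring with its oxygen one atom away from that point, C1-C9 has covered 34% of the way to its product bond order at the transition state of the 3-furyl member, and O5-C4 has covered 31% of the way to its product bond order. What distance does C1-C9 span at that point? The optimised structures have C1-C9 at 2.11 Å at the transition state of the 2-pyridyl member, C1-C9 at 2.18 Å at the transition state of the 3-furyl member and C1-C9 at 2.22 Å at the transition state of the propyl member.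

Now the closed ring, drawn here for the 2-pyridyl member as `CC(=O)[C@@H]1C(C)=C(c2ccccn2)ON1C`. For the first pair of groups, the ring closure comes with a reaction energy of -42.8 kcal/mol in electronic energy between the minima at the two ends of the path at ωB97M-V/def2-TZVP//B3LYP-D3(BJ)/def2-SVP in the gas phase for the propyl member, and next to it stands a reaction energy of -42.7 kcal/mol in electronic energy between the minima at the two ends of the path at ωB97M-V/def2-TZVP//B3LYP-D3(BJ)/def2-SVP in the gas phase for the 1,3-dioxolan-2-yl member. The two ester groups give a reaction energy of -41.4 kcal/mol in electronic energy between the minima at the two ends of the path at ωB97M-V/def2-TZVP//B3LYP-D3(BJ)/def2-SVP in the gas phase for the (methoxycarbonyl)methyl member, and then a reaction energy of -40.3 kcal/mol in electronic energy between the minima at the two ends of the path at ωB97M-V/def2-TZVP//B3LYP-D3(BJ)/def2-SVP in the gas phase for the acetoxymethyl member. With the cyano group the calculation has a reaction energy of -41.0 kcal/mol in electronic energy between the minima at the two ends of the path at ωB97M-V/def2-TZVP//B3LYP-D3(BJ)/def2-SVP in the gas phase for the cyanomethyl member. The 3-furyl ring brings a reaction energy of -41.6 kcal/mol in electronic energy between the minima at the two ends of the path at ωB97M-V/def2-TZVP//B3LYP-D3(BJ)/def2-SVP in the gas phase for the 3-furyl member. Last in this account comes the 2-pyridyl ring, with a reaction energy of -38.9 kcal/mol in electronic energy between the minima at the two ends of the path at ωB97M-V/def2-TZVP//B3LYP-D3(BJ)/def2-SVP in the gas phase for the 2-pyridyl member.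

Does the reaction energy go along with the barrier here?

Among the seven members, in every pair that differs in both, the lower barrier in electronic energy above the complex of the two partners at ωB97M-V/def2-TZVP//B3LYP-D3(BJ)/def2-SVP in the gas phase goes with the lower reaction energy between the minima at the two ends of the path; in two further pairs the barrier differs though the reaction energy does not.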